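Bonds to make and break, labels as in `C[C@@:9]1(c2ccncc2)[CH2:7][C:1](=O)[O:8]1>>C[C:9](c1ccncc1)=[O:8].O=[C:1]=[CH2:7]`: C7-C9 and O8-C1 break, and no bond forms between atoms that start apart.

The step drawn here, read from left to right, is a [2+2] cycloreversion of a beta-lactone to a ketene and a carbonyl compound.

The reactant, `C[C@@:9]1(c2ccncc2)[CH2:7][C:1](=O)[O:8]1`, is a single molecule built around a four-membered ring. Going round that ring, C9 is bonded to C7 and to O8, C7 is bonded to C1, and C1 closes the circuit through O8. C1 is the carbonyl carbon of the lactone: it carries an unlabelled carbonyl oxygen outside the ring, and O8 is the ring oxygen of the ester link. C7 is a methylene carbon with two hydrogens and no other substituent. C9 has no hydrogen. Besides its two ring bonds, it bears a methyl group and a pyridine ring, attached through the ring carbon opposite the ring nitrogen. C9 is also the one stereocentre of the reactant, drawn with a defined configuration. The pyridine ring and the methyl group are spectators as drawn, with no listed bond change at either.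

Losing C7-C9 and O8-C1 cuts the ring into two molecules. One is the ketone `C[C:9](c1ccncc1)=[O:8]`, where C9-O8 rises to a double bond and C9 is no longer a stereocentre. The other is the ketene `O=[C:1]=[CH2:7]`, where C7-C1 rises to a double bond, leaving C1 with two double bonds, one to C7 and one to its carbonyl oxygen.

Barriers from the reactant at its lowest located minimum, in electronic energy, in the gas phase, on geometries optimised at B3LYP-D3(BJ)/def2-SVP.

-0.9 kcal/mol: by so much this step's barrier moves from B3LYP/def2-SVP, 49.5 kcal/mol, to B3LYP-D3(BJ)/def2-SVP, 48.6 kcal/mol.

Among the 164 steps of its class computed alike the median move is -0.6 kcal/mol; between -1.1 kcal/mol and 0.0 kcal/mol lie eight of ten: this step lies inside that span.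

For a next step of this class computed alike: add the class's median to the barrier at B3LYP/def2-SVP and allow for 0.6 kcal/mol: in eight of ten or more of these steps the sum lay that near the barrier at B3LYP-D3(BJ)/def2-SVP.

On this step itself 49.5 kcal/mol with the median added gives 48.9 kcal/mol, 0.3 kcal/mol from the 48.6 kcal/mol at B3LYP-D3(BJ)/def2-SVP: within that allowance; taken as it is, the barrier at B3LYP/def2-SVP misses that at B3LYP-D3(BJ)/def2-SVP by 0.9 kcal/mol; this step is one of the 164 steps counted.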